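How high is the barrier to turning the amide bond in each of these two molecules? Begin with the drawings. Compound P, `c1[c:7]([C:1](=[O:2])[NH:6][c:5]2[cH:3]c3CCCCCc3cc2C(F)(F)F)ccc(c1)C(C)(C)C`, has carbonyl carbon C1 bonded to O2, to N6 and to C7 of a benzene ring, with a tert-butyl group opposite C7. N6 carries H6 and C5, a carbon of a second benzene ring; one neighbour of C5 bears a trifluoromethyl group, the other is C3, and a saturated carbon ring is fused on at the far edge. Compound Q, `[O:8]=c1[c:10]([C:15]([NH:9][c:12]2c(O)ccc([cH:14]2)[N+](=O)[O-])=[O:13])[c:16](cc(o1)-c1ccccc1)NO`, has carbonyl carbon C15 bonded to O13, to N9 and to C10 of an oxygen-containing ring with a phenyl substituent. N9 carries H9 and C12 of a benzene ring that has a hydroxyl group on one neighbour of C12 and a nitro group beyond C14. OrbMol v2 (a neural network potential) supplied both energies and geometries. Both drawings place the same unit at the moving part: a carbonyl carbon bearing a ring carbon, joined to a nitrogen that holds one hydrogen and one aryl ring. The step, each time, is a turn about the bond from carbon to nitrogen of an N-aryl amide. The difference lies beside the carbonyl: next to C7 of compound P stand ring carbons bearing hydrogen, whereas C10 of compound Q sits between the ring carbon carrying O8 and C16, which carries a hydroxyamino group. The potential mimics ωB97M-V/def2-TZVPD. The figures follow, starting with compound P. Gas-phase electronic energy is meant, measured from the first minimum. The step takes a climb of 13.1 kcal/mol to the saddle point for compound P, with 11.9 kcal/mol for the reverse step of compound P. Each barrier comes from one starting conformer only. Counted from the start, the final form of compound P is 1.2 kcal/mol higher. The side of O2 of compound P is held by C5 in the first minimum and by H6 in the second minimum. C1-N6 of compound P moves from 1.37 Å through 1.45 Å at the saddle point to 1.38 Å. In the first minimum the dihedral angle O2-C1-N6-H6 of compound P is about 170°, at the transition state 72°, in the second minimum about 10°. In the first minimum the total of the bond angles around N6 of compound P is 359°, at the transition state about 345°, in the second minimum 360°. The group joined through C7-C1 of compound P turns as well, and N6-C5 of compound P turns as well on the way. The tilt about N6-C5, counted from flat, of compound P moves from about 25° through about 25° in the transition structure to about 45°. At the saddle point both groups on N6 of compound P lean toward O2, one on each face of the carbonyl plane. The second drawing now gets the same reading. The turn costs a climb of 18.1 kcal/mol to the saddle point for compound Q, with 9.2 kcal/mol for the reverse step of compound Q. The step of compound Q ends 8.9 kcal/mol above its start. The side of O13 of compound Q is held by C12 in the first minimum and by H9 in the second minimum. C15-N9 of compound Q reads 1.44 Å in the transition state, against 1.36 Å in the first minimum and 1.37 Å in the second minimum. At the transition state the distance H9···O8 of compound Q comes to 2.2 Å; it is 1.8 Å in the first minimum and 3.8 Å in the second minimum. The torsion O13-C15-N9-H9 of compound Q moves from about 180° through 125° at the saddle point to about 5°. The angle sum at N9 of compound Q is 360° in the first minimum, about 335° at the saddle point and 355° in the second minimum. A turn about N9-C12 of compound Q comes with the motion, and the twist about N9-C12 (zero when flat) of compound Q goes from about 65° in the first minimum to about 35° in the transition state and to about 50° in the second minimum. At the transition state C12 and H9 of compound Q straddle the carbonyl plane and lean away from O13. One way over the top was located in each molecule, and others may exist. Setting the two climbs side by side gives one figure. From compound P to compound Q the barrier goes up by 5.0 kcal/mol. That figure belongs to the whole drawings, with every ring and substituent counted. The molecules differ in more than the groups next to the axis.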